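Which groups sit at the reacting atoms? The step as drawn is `c1cncc(-c2ccc[c:2]([N:5]=[N+:8]=[N-:1])[n:4]2)c1>>c1cncc(-c2ccc[c:2]3[n:5][n:8][n:1][n:4]23)c1`. The carbon C2 belongs to a pyridine ring and carries the azido group, bound through N5. Beside C2 in that ring stands the ring nitrogen N4. On the other side of N4, the neighbouring ring carbon carries a second pyridine ring, attached at a carbon one atom removed from its own nitrogen. That second ring bears no label.

Which atoms can join? The azido group is a chain of three nitrogens, N5, N8 and N1, with N1 at its free end. As drawn, N8 bears a formal positive charge and N1 a formal negative charge. N4 has two ring bonds in the reactant, and in the product it has a third, to N1.

What ring does that make? The product is drawn with a five-membered ring of four nitrogens and one carbon. This ring shares one edge with the six-membered ring, and the two atoms of that edge are C2 and N4. The new bond N4-N1 closes it.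

How much changes in the drawn structures? One bond forms and none breaks. No hydrogen moves, the formal charges of the azido group are gone from the product as drawn, and the second pyridine ring stays attached at the same carbon.

What does this closure cost? No structure was relaxed in a solvent: each number there rests on single points at the gas-phase geometries and is set against the gas phase; energies are electronic, at B3LYP-D3(BJ)/def2-SVP, the barrier counted from the minimum at the reactant end of the path; 0.5 kcal/mol or less counts as about the same. In the calculation, this ring closure has a barrier of 20.8 kcal/mol in the gas phase.

With the conductor-like model, acetonitrile lowers the barrier by 1.2 kcal/mol; toluene lowers it by 0.6 kcal/mol. With SMD, acetonitrile lowers the barrier by 2.0 kcal/mol; toluene lowers it by 1.2 kcal/mol. Between the conductor-like model and SMD the barrier differs most for acetonitrile: by 0.8 kcal/mol, SMD's being the lower.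

By charge is meant the IAO charge. The labelled atoms are C2, the ring carbon that carries the azido group; N4, the ring nitrogen beside it; and N5, N8 and N1, the three azido nitrogens, with N5 bound to C2 and N1 at the free end; N4-N1 is the bond that forms, and C2-N5 and N8-N1 are the two bonds whose computed order changes. At the transition state the labelled atoms bear 0.36 e less charge, signs aside, than at the reactant end of the path. Take 100 steps computed alike whose labelled atoms bear over 0.10 e less charge, signs aside, at the transition state: acetonitrile in the conductor-like model lowers the barrier in 31 of them, leaves it about the same in 36 and raises it in 33; this step is among the 31 with the lower barrier; in SMD acetonitrile lowers this step's barrier.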